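Start at the reactant end of the path, where no bond has begun to change yet, and write the whole step down: `O=[C:4]1[CH:6]=[C:1](Oc2ccccc2)[C@H:2]1F>>O=[C:4]=[CH:6]/[C:1](Oc1ccccc1)=[CH:2]/F`. The step drawn here, read from left to right, is an electrocyclic ring opening of a cyclobutenone to a vinylketene.

Now the left side, atom by atom, since I always mix these labels up. The reactant, `O=[C:4]1[CH:6]=[C:1](Oc2ccccc2)[C@H:2]1F`, is one closed ring of four carbons: going round, C4, C6, C1 and C2. C4 is the carbonyl carbon, with its oxygen doubly bonded outside the ring. C6 carries one hydrogen and is doubly bonded to C1. C1 carries the phenoxy group through its ether oxygen; the phenyl ring of that group has no bond on the list of changes. C2 is the saturated ring carbon: it carries one hydrogen and a fluorine atom, it is the one stereocentre drawn, and its bonds to C1 and C4 close the ring.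

Next, compare the two sides bond by bond. One bond breaks: C4-C2, the ring bond between the carbonyl carbon and the fluorine-bearing carbon. No new bond between two atoms forms anywhere in this step. The other three changes are changes of order along the same chain of carbons. C4-C6 rises to a double bond, and C4 then has two double bonds, one to its oxygen and one to C6: that is the ketene unit. C6-C1 drops to a single bond. C1-C2 rises to a double bond.

The right side is the open chain `O=[C:4]=[CH:6]/[C:1](Oc1ccccc1)=[CH:2]/F`. C4 is now a chain end, bonded to oxygen and C6. C6 keeps its hydrogen and links the ketene unit to C1. C1 keeps the phenoxy group and is an alkene carbon. C2 keeps its hydrogen and its fluorine atom, stands at the other chain end, and is no longer a stereocentre.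

What sits around the breaking bond, then, as drawn: C4-C2 has the carbonyl carbon at one end and the fluorine-bearing carbon at the other. The phenoxy-bearing C1 stands next to C2, and C6, with just its hydrogen, stands next to C4.

At B3LYP-D3(BJ)/def2-SVP in the gas phase: electronic energies, counted from the minimum at the reactant end of the path; a bond's progress is the share made of its change in Wiberg bond order between the path's two ends. 21.9 kcal/mol is the barrier, +3.1 kcal/mol the reaction energy. The saddle point has C4-C2 at 2.13 Å (bond order 0.38). 59%: so far the breaking bond has come at the saddle point; over 632 steps of the class, computed alike, the median is 59%, and the middle eight tenths run from 56% to 63%: this step lies inside that span. Of these steps the half with a reaction energy of -1.5 kcal/mol or under has its saddle points at a median of 58%, the other half at 60%: in this class the bonds have come less far at the saddle points of the steps with the lower reaction energies; this step is of the half with the higher reaction energies. Three classes computed alike, in the order of their median reaction energies, each with that median and with the median of how far the bonds have come at its saddle points: a diimide reduction of an alkene, 222 steps: -71.4 kcal/mol, 21%; a 1,3-dipolar cycloaddition of an azimine to an alkene, 45 steps: -26.9 kcal/mol, 39%; this step's class, 632 steps: -1.5 kcal/mol, 59%. A next step of this step's class has 4 points to allow for around the class's median: eight of ten or more of its steps keep within that; less far the lower that next step's reaction energy.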